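We write the step on the board, `N#CC/[C:8](=[CH:9]\COC[CH:7]=[CH2:1])[CH:2]=[CH2:6]>>N#CC[C:8]1=[CH:2][CH2:6][CH2:1][C@H:7]2COC[C@H:9]21`, and look at what sits on the reacting carbons. C8 carries a cyanomethyl group. C9, its double-bond partner, carries a methylene group that runs through the ether oxygen and a second methylene group to C7. C7 is double-bonded to C1, a terminal methylene, and C2, the neighbour of C8, is double-bonded to C6, another terminal methylene. In the drawn product, a six-membered ring is fused to a five-membered ring that holds the ether oxygen.

The step drawn here, read from left to right, is an intramolecular Diels-Alder reaction.

C9-C7 forms and C6-C1 forms. In the same step, C9-C8 drops to a single bond, C2-C6 drops to a single bond, C7-C1 drops to a single bond, and C8-C2 rises to a double bond.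

How high should the climb be? The forecaster reasoned that neither partner was activated, and it expected no polar acceleration. It reasoned that the tether would hold the reacting ends close and would put the barrier under that of an intermolecular case. It thought that reaching the s-cis conformation of the diene and folding the ether chain would cost energy. The forecaster thought that turning two pi bonds into two sigma bonds would make the step strongly exothermic, and it expected the cis-fused bicycle to give part of that back.

Now we need a convention. Unless something else is named, barriers are counted from the reactant at its lowest located minimum and given in electronic energy, in the gas phase, at ωB97M-V/def2-TZVP//B3LYP-D3(BJ)/def2-SVP.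

The calculation gives a 24.4 kcal/mol barrier above the reactant at its lowest located minimum, in electronic energy at ωB97M-V/def2-TZVP//B3LYP-D3(BJ)/def2-SVP in the gas phase. The blind forecast of 27.0 kcal/mol for the barrier in electronic energy above the reactant at its lowest located minimum at ωB97M-V/def2-TZVP//B3LYP-D3(BJ)/def2-SVP in the gas phase lies 2.6 kcal/mol over the calculated value.

What if we move the zero? A second starting point carries a 21.2 kcal/mol barrier above the minimum at the reactant end of the path, in electronic energy at ωB97M-V/def2-TZVP//B3LYP-D3(BJ)/def2-SVP in the gas phase.

Next we hold the structures still and change the functional. One set of structures, the saddle point and the minima on both sides as optimised at B3LYP-D3(BJ)/def2-SVP, gives a barrier in electronic energy above the reactant at its lowest located minimum in the gas phase of 20.7 kcal/mol at B3LYP-D3(BJ)/def2-SVP, 23.1 kcal/mol at M06-2X/6-311+G(d,p), 19.4 kcal/mol at PBE0-D3(BJ)/def2-TZVP and 24.4 kcal/mol at ωB97M-V/def2-TZVP. Read as a shift, going from B3LYP-D3(BJ)/def2-SVP to M06-2X/6-311+G(d,p)//B3LYP-D3(BJ)/def2-SVP, in electronic energy in the gas phase, raises the barrier, counted from the reactant at its lowest located minimum, by 2.4 kcal/mol. In the other direction, going from B3LYP-D3(BJ)/def2-SVP to PBE0-D3(BJ)/def2-TZVP//B3LYP-D3(BJ)/def2-SVP, in electronic energy in the gas phase, lowers the barrier, counted from the reactant at its lowest located minimum, by 1.3 kcal/mol.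

We then put a continuum around the molecule. Going from the gas phase to a conductor-like polarizable continuum model of acetonitrile at B3LYP-D3(BJ)/def2-SVP, in electronic energy, moves the barrier, counted from the reactant at its lowest located minimum, by 0.0 kcal/mol: the two values count as about the same. With the other model of that solvent, going from the gas phase to the SMD (solvation model based on density) continuum model of acetonitrile at B3LYP-D3(BJ)/def2-SVP, in electronic energy, moves the barrier, counted from the reactant at its lowest located minimum, by 0.2 kcal/mol: the two values count as about the same. Turning to the second solvent, going from the gas phase to a conductor-like polarizable continuum model of toluene at B3LYP-D3(BJ)/def2-SVP, in electronic energy, moves the barrier, counted from the reactant at its lowest located minimum, by 0.0 kcal/mol: the two values count as about the same. The remaining model completes the set: going from the gas phase to the SMD (solvation model based on density) continuum model of toluene at B3LYP-D3(BJ)/def2-SVP, in electronic energy, moves the barrier, counted from the reactant at its lowest located minimum, by 0.1 kcal/mol: the two values count as about the same.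

Where does the step lead? The same structures give a reaction energy of -37.1 kcal/mol between the minima at the two ends of the path, in electronic energy at B3LYP-D3(BJ)/def2-SVP in the gas phase. We also find a reaction energy of -40.4 kcal/mol between the minima at the two ends of the path, in electronic energy at ωB97M-V/def2-TZVP//B3LYP-D3(BJ)/def2-SVP in the gas phase. The step ends with a reaction energy of -43.5 kcal/mol between the reactant and the product, each at its lowest located minimum, in electronic energy at ωB97M-V/def2-TZVP//B3LYP-D3(BJ)/def2-SVP in the gas phase. The blind forecast of -36.0 kcal/mol for the reaction energy in electronic energy between the reactant and the product, each at its lowest located minimum at ωB97M-V/def2-TZVP//B3LYP-D3(BJ)/def2-SVP in the gas phase lies 7.5 kcal/mol over the calculated value.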